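Three bonds have to form and two have to break in `C[C:6](Cl)=[CH2:2].O=[N+]([O-])c1ccc([C:4](=[O:8])[O:5][OH:10])cc1>>C[C@:6]1(Cl)[CH2:2][O:10]1.O=[N+]([O-])c1ccc([C:4]([OH:8])=[O:5])cc1`: C2-O10, C6-O10 and H10-O8 form, O10-H10 and O10-O5 break. As drawn, from left to right, this step is an epoxidation of an alkene by a peracid (the Prilezhaev reaction).

In `[CH2:2]=[C:6](C)Cl` the double bond joins C2, a methylene end, to C6, which carries the chlorine and the methyl group. In `[O:8]=[C:4]([O:5][OH:10])c1ccc([N+](=O)[O-])cc1` the peroxy chain runs from C4 through O5 to O10, and O10 carries H10. C4 also carries O8 as a double-bonded oxygen and stands on a benzene ring with a nitro group para to it. As drawn, C2-C6 drops to a single bond, O5-C4 rises to a double bond and C4-O8 drops to a single bond. So O10 leaves O5 and ends up on both C2 and C6, while H10 passes from O10 to O8. The first product, `C[C@:6]1(Cl)[CH2:2][O:10]1`, holds a three-membered ring, and the second, `O=C(O)c1ccc([N+](=O)[O-])cc1`, carries a carboxylic acid group. O10 is the atom to watch: four of the five drawn changes touch it.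

Unless the sentence names something else, read every energy as electronic energy at B3LYP-D3(BJ)/def2-SVP in the gas phase and every barrier as measured from the complex of the two partners. Further, by bond order is meant the Wiberg bond order in the IAO basis.

Take O10 with its four partners, C2, C6, O5 and H10, and take H10 with O8 as well. 24% of the way along the stretch of the path in which the bonds change, the electronic energy at B3LYP-D3(BJ)/def2-SVP in the gas phase lies 17.1 kcal/mol above the complex of the two partners; C2-O10 measures 2.09 Å (bond order 0.24), C6-O10 measures 2.36 Å (0.13), H10-O8 measures 1.67 Å (0.13), O10-H10 measures 1.00 Å (0.73), O10-O5 measures 1.72 Å (0.66).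

Where does the transition state lie on this stretch? The transition state comes at 35% of the stretch of the path in which the bonds change. The climb to it comes to a barrier of 18.2 kcal/mol at B3LYP-D3(BJ)/def2-SVP in the gas phase, in electronic energy, above the complex of the two partners. Beside that stands a barrier of 27.1 kcal/mol at ωB97M-V/def2-TZVP//B3LYP-D3(BJ)/def2-SVP in the gas phase, in electronic energy, above the complex of the two partners.

How far have the bonds come there? Judged by how far the bond changes have come at the transition state, 26% on average (under 40% early, over 60% late), the transition state is early; the per cent of the stretch says where it lies on the way, which is another measure.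

Which of the two new bonds at O10 has come further at the transition state? At the transition state, C6-O10 is less advanced than C2-O10.

And how do O10-O5 and H10-O8 stand against each other there? O10-O5 is further along than H10-O8 at the transition state.

Do the bonds change together or one after the other? Along the path O10-O5 changes before C6-O10, and along the path H10-O8 lags behind C2-O10. In numbers, O10-O5 is half changed at 36% of the stretch of the path in which the bonds change, C2-O10 is half changed at 41% of that stretch and C6-O10 is half changed at 73% of that stretch.

What of the two bonds at H10? Along the path H10-O8 and O10-H10 change together. H10-O8 is half changed at 83% of the stretch of the path in which the bonds change, and O10-H10 is half changed at 83% of that stretch. The path runs in one stage.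

Turn again to O10, H10 and O8. 99% of the way along the stretch of the path in which the bonds change, the electronic energy at B3LYP-D3(BJ)/def2-SVP in the gas phase lies 26.9 kcal/mol below the complex of the two partners; C2-O10 measures 1.41 Å (bond order 0.95), C6-O10 measures 1.74 Å (0.74), H10-O8 measures 1.01 Å (0.69), O10-H10 measures 1.59 Å (0.16), O10-O5 measures 2.37 Å (0.02).

From the point at 99% of that stretch the energy has 32.1 kcal/mol yet to fall to the minimum at the product end of the path. The step as a whole has a reaction energy of -59.0 kcal/mol at B3LYP-D3(BJ)/def2-SVP in the gas phase, in electronic energy, between the minima at the two ends of the path.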